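Next to the reacting atoms of the reaction `CC(=O)OC[C@H:7](C(C)C)[C:3](=O)[CH:2]=[N+:1]=[N-:9]>>CC(=O)OC[C@H:7](C(C)C)[CH:2]=[C:3]=O.[N:1]#[N:9]` stand an isopropyl group and an acetoxymethyl group, both on the stereocentre C7, which also bears one hydrogen. C7 is bonded to the carbonyl carbon C3, and C3 is bonded in turn to C2, a carbon with one hydrogen that carries the diazo unit. In that unit, N1 has the formal positive charge and N9 the formal negative charge. The reactant `CC(=O)OC[C@@H:7]([C:3](=O)[CH:2]=[N+:1]=[N-:9])C(C)C` is thus an alpha-diazo ketone, and its acetate ester is linked to C7 through a methylene group. No ring is drawn on either side of the reaction. The step drawn here, read from left to right, is a Wolff rearrangement.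

The right-hand side holds two molecules: the ketene `CC(=O)OC[C@@H:7]([CH:2]=[C:3]=O)C(C)C` and dinitrogen `[N:1]#[N:9]`. Two bonds break and one forms. The C2-N1 bond breaks, which separates N1 and N9 from the carbon chain as a neutral molecule, and the N1-N9 bond rises to a triple bond. The C7-C3 bond breaks too, and the new C7-C2 bond forms. The C3-C2 bond rises to a double bond. The ketene thus has two new features: C2 now bears C7, its hydrogen and a double bond to C3, while C3 bears that double bond and its oxygen. The isopropyl group, the acetoxymethyl group and the hydrogen on C7 stay as drawn, and the ester group takes no part in the bond changes. As drawn, the configuration at C7 is kept, with C2 in the place of C3.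

Both barriers count from the reactant at its lowest located minimum, at B3LYP-D3(BJ)/def2-SVP in the gas phase, with geometries and harmonic frequencies of that level; in this class one molecule passes through the saddle point. Vibrations keep half a quantum each even at absolute zero: the zero-point energy; its change on the way to the saddle point goes into the barrier. The barrier goes from 43.3 kcal/mol in electronic energy to 39.8 kcal/mol with zero-point energy: by -3.5 kcal/mol. Four in five of 104 counted reactions of the class show a correction from -3.9 kcal/mol to -3.3 kcal/mol, median -3.6 kcal/mol. A margin of 0.3 kcal/mol around the electronic barrier less 3.6 kcal/mol took in at least four in five of these reactions: keep it for a further reaction. 43.3 kcal/mol less 3.6 kcal/mol leaves 39.7 kcal/mol; computed: 39.8 kcal/mol; the gap, 0.1 kcal/mol, lies inside the margin. With the geometries unchanged, a better level, ωB97M-V/def2-TZVP, gives this step an electronic barrier of 32.6 kcal/mol.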